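Take the structures as drawn and start with the groups on the ring: `C[Si](C)(C)[C@H:2]1[C:7](=O)[CH:5]=[C:9]1c1ccoc1>>C[Si](C)(C)/[CH:2]=[C:9](/c1ccoc1)[CH:5]=[C:7]=O`. The step drawn here, read from left to right, is an electrocyclic ring opening of a cyclobutenone to a vinylketene. What sits on the four-membered ring? C2 carries a trimethylsilyl group and one hydrogen, and it is a stereocentre as drawn. C7 is the carbonyl carbon, bonded to C2 and C5 and doubly bonded to its oxygen. C5 carries one hydrogen and is joined by the ring double bond to C9. And C9? It carries a furan ring, bound through a carbon one atom removed from the furan oxygen, and its remaining ring bond goes to C2. So you have the silyl group and the furan ring on neighbouring ring atoms, C2 and C9, while the carbonyl carbon C7 stands next to C2 on the other side. Which bonds change? C7-C2 breaks, and the ring opens there. C7-C5 rises to a double bond, C9-C2 rises to a double bond, and C5-C9 drops to a single bond. What do you have in the product, `C[Si](C)(C)/[CH:2]=[C:9](\[CH:5]=[C:7]=O)c1ccoc1`? You have an open chain. C7 now bears two double bonds, one to its oxygen and one to C5, and this is the ketene end. C2 is now an alkene carbon with its silyl group and its hydrogen, double-bonded to C9, which bears the furan ring. The stereocentre at C2 is gone, and the drawing now gives the geometry of the new double bond: the silyl group stands on the same side as C5, opposite the furan ring. Geometries from B3LYP-D3(BJ)/def2-SVP; on them electronic energies in the gas phase, barriers from the reactant at its lowest located minimum. From B3LYP-D3(BJ)/def2-SVP to B3LYP-D3(BJ)/def2-TZVP this step's barrier goes from 22.3 kcal/mol to 20.4 kcal/mol: by -1.9 kcal/mol. Of its class 578 steps are computed alike: for them that move has a median of -1.3 kcal/mol, and eight of ten lie between -2.1 kcal/mol and -0.7 kcal/mol: this step lies inside that span. In eight of ten or more of these steps the class's median, added to the barrier at B3LYP-D3(BJ)/def2-SVP, gave the barrier at B3LYP-D3(BJ)/def2-TZVP to within 0.8 kcal/mol: on a next step of the class computed alike allow for that much. Tried on this step: 21.0 kcal/mol expected, 20.4 kcal/mol found at B3LYP-D3(BJ)/def2-TZVP: off by 0.6 kcal/mol, inside the allowance.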